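Which bonds change in the step `C[O:5][CH2:6][C:1](N)(N)[CH2:7]O>>C[O:5][C:1](N)(N)[CH2:6][CH2:7]O`, and what barrier does that step carry? C6-C7 and C1-O5 have to be made, and C1-C7 and C6-O5 have to be broken. The bonds that change in this step: a carbon-carbon bond forms, a carbon-oxygen bond forms, a carbon-carbon bond breaks and a carbon-oxygen bond breaks; the members of its class, steps that start from one molecule, drawn from two public data sets and recomputed here, share this pattern. The sorting looks at the changing bonds and at which of them share an atom, at nothing beyond in the molecule; the members hold up to 10 non-hydrogen atoms.

The reactant is a single open-chain molecule, an ether and alcohol in one, and every atom in it is drawn neutral. Its branching point is C1, a saturated carbon whose four neighbours are two amino nitrogens and the two methylene carbons C6 and C7. C6 links C1 to the ether oxygen O5, and O5 carries a methyl group on its other side. C7, the second methylene carbon on C1, bears the hydroxyl group. The four reacting atoms thus lie in one chain as drawn, running from O5 through C6 and C1 to C7, with C1 and C6 as its two inner atoms. Each of the two methylene carbons loses its bond to one end of the chain's centre or to oxygen and gains the other methylene carbon as a neighbour. At the saddle point the reacting atoms C1, O5, C6 and C7 form a ring of four atoms. The product is again an open chain: C1 now bears O5 beside its two amino groups and C6, and the new C6-C7 bond makes a two-carbon link from C1 to the hydroxyl group.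

In this class one molecule passes through the saddle point; its barriers here are measured from the minimum at the reactant end of the path, at B3LYP-D3(BJ)/def2-SVP, on that level's own geometries and harmonic frequencies, the gas ideal at 1 atm, 298.15 K. A free energy of activation holds more than the electronic barrier: the changes in zero-point energy and thermal enthalpy, and the entropy change times minus the temperature. The electronic barrier of this step, 79.5 kcal/mol, becomes 73.3 kcal/mol in free energy: the correction amounts to -6.2 kcal/mol. -2.0 kcal/mol is the entropy term by itself: translation and nearly all rotation of the single molecule carry through to the saddle point unchanged. 92 steps of the class are counted: their median correction is -4.9 kcal/mol, and four of five run from -6.5 kcal/mol to -2.4 kcal/mol; this step's correction lies inside that range. A margin of 2.5 kcal/mol around the electronic barrier less 4.9 kcal/mol took in at least four in five of these steps: keep it for a further step. For this step the median correction gives 74.6 kcal/mol, the computed barrier 73.3 kcal/mol: a gap of 1.3 kcal/mol, inside the margin.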